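The question is which bonds are new, and which are gone, on the product side of the step `[cH:1]1[cH:11][n:7][n:2][cH:8][n:4]1.N#CC[CH:5]=[CH2:9]>>N#CC[C@H:5]1[C@@H:11]2[CH:1]=[N:4][C@@H:8]([N:2]=[N:7]2)[CH2:9]1`. As drawn, from left to right, this step is a Diels-Alder reaction of an azine with an alkene. The azine `[cH:1]1[cH:11][n:7][n:2][cH:8][n:4]1` is a six-membered ring of three carbons and three nitrogens, and each of its carbons bears one hydrogen. Its reacting atoms are C11 and C8, which stand opposite each other in the ring. C11 has C1 and N7 as neighbours, while C8 stands between the two nitrogens N2 and N4. The alkene `[CH2:9]=[CH:5]CC#N` has a methylene end at C9, and C5 bears one hydrogen and a cyanomethyl group. The product side holds one molecule, `N#CC[C@@H:5]1[CH2:9][C@H:8]2[N:4]=[CH:1][C@@H:11]1[N:7]=[N:2]2`, a bridged bicycle with C11 and C8 as its bridgeheads and every atom of both reactants. Two bonds form: C11-C5 and C8-C9. C5-C9 drops to a single bond and makes up one of three bridges of two atoms each. In the former azine ring, C1-C11, C11-N7, N2-C8 and C8-N4 drop to single bonds, while N7-N2 and C1-N4 rise to double bonds, and these two make up the other bridges. No bond between two atoms is gone altogether. C5, C11 and C8 are stereocentres in the product as drawn. Reaction energies are differences between the separate, relaxed molecules of the two sides; one set of geometries, optimised at B3LYP-D3(BJ)/def2-SVP, serves both levels; the comparison is of electronic energies in the gas phase. This step's reaction energy reads -16.2 kcal/mol at B3LYP-D3(BJ)/def2-SVP and -11.0 kcal/mol at B3LYP-D3(BJ)/def2-TZVP; that is a shift of +5.2 kcal/mol. For this class (586 counted steps), the same change of level shifts the reaction energy by +6.0 kcal/mol in the median, by +5.1 kcal/mol to +7.5 kcal/mol in eight of ten; this step, one of those counted, lies inside that span. For a further step of this class, the reaction energy at B3LYP-D3(BJ)/def2-TZVP is estimated as the one at B3LYP-D3(BJ)/def2-SVP plus 6.0 kcal/mol, allowing 1.5 kcal/mol (how far the span above reaches from its median); what the margin covers is the shift's spread among the counted steps, not the error of either level. For this step the rule yields -16.2 kcal/mol plus 6.0 kcal/mol, that is -10.2 kcal/mol; the calculation at B3LYP-D3(BJ)/def2-TZVP has -11.0 kcal/mol; 0.8 kcal/mol apart, inside the margin. For steps of this kind the more reliable ωB97M-V/def2-TZVP puts the reaction energy about 10 kcal/mol lower than B3LYP-D3(BJ)/def2-TZVP does, which would make it about -21 kcal/mol for this step.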